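`C[Si](C)(C)O[C:9]1=[C:1](Cl)[CH2:6][O:4][C:8](=O)[CH2:5]1`

Student: What happens to the loss of carbon dioxide from this lactone when the group on C9 is swapped?

Tutor: Start with the drawings. The trimethylsiloxy member is `C[Si](C)(C)O[C:9]1=[C:1](Cl)[CH2:6][O:4][C:8](=O)[CH2:5]1` and the 3-chlorophenyl member is `O=[C:8]1[CH2:5][C:9](c2cccc(Cl)c2)=[C:1](Cl)[CH2:6][O:4]1`. Both are six-membered rings built from C9, C1, C6, O4, C8 and C5, and apart from the group on C9 the two molecules are the same. The trimethylsiloxy member reacts as `C[Si](C)(C)O[C:9]1=[C:1](Cl)[CH2:6][O:4][C:8](=O)[CH2:5]1>>C[Si](C)(C)O[C:9]([C:1](Cl)=[CH2:6])=[CH2:5].O=[C:8]=[O:4]`. Two bonds break, C5-C8 and C6-O4, and carbon dioxide leaves with C8 and O4. In the diene left behind, C5-C9 and C1-C6 are double bonds and C9-C1 is a single bond, and in the carbon dioxide O4-C8 has become a double bond. The varied group sits on C9, an atom that has neither of the two breaking bonds. C9 is bonded to C5, which loses a bond, and to C1, which carries the chlorine and is bonded to C6, the other atom that loses a bond.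

The forecaster pictured positive charge spread over C6, C1 and C9 at the transition state. It reasoned that any group on C9 able to push electron density into that unit would lower the barrier. The forecaster judged the trimethylsiloxy oxygen a strong donor and the 3-chlorophenyl ring a much weaker one. It expected the stabilisation of the two reactants to cancel roughly. The forecaster expected the trimethylsiloxy member to have the lower barrier and guessed a size for the gap between the two.

Barriers are counted from the reactant at its lowest located minimum; unless something else is named they are given in electronic energy, in the gas phase, at ωB97M-V/def2-TZVP//B3LYP-D3(BJ)/def2-SVP. On the order of the two members: the blind forecast that the trimethylsiloxy member would have the lower barrier holds: the barrier in electronic energy above the reactant at its lowest located minimum at ωB97M-V/def2-TZVP//B3LYP-D3(BJ)/def2-SVP in the gas phase for the trimethylsiloxy member, 37.1 kcal/mol, is lower than that for the 3-chlorophenyl member, 45.5 kcal/mol. The blind forecast of 3.0 kcal/mol for the gap by which the trimethylsiloxy member would lie below the other, both barriers taken in electronic energy above the reactant at its lowest located minimum at ωB97M-V/def2-TZVP//B3LYP-D3(BJ)/def2-SVP in the gas phase, came out 5.4 kcal/mol too small. From one member to the other, the barrier in electronic energy above the reactant at its lowest located minimum at ωB97M-V/def2-TZVP//B3LYP-D3(BJ)/def2-SVP in the gas phase of the trimethylsiloxy member lies 8.4 kcal/mol below that of the 3-chlorophenyl member.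

Now look inside each transition state. Bond orders are Wiberg bond orders in the IAO basis, at B3LYP-D3(BJ)/def2-SVP. Take C5-C8 now, the bond at the atom joined to C9. C5-C8 at the transition state of the 3-chlorophenyl member, 1.73 Å, is longer than that bond at the transition state of the trimethylsiloxy member, 1.67 Å. And what of C6-O4, on the other side of C1? The two members are about the same in the C6-O4 distance and the mean share of their change in bond order that the two breaking bonds have made, all at the transition state. Within each member, C6-O4 is further along than C5-C8 at the transition state of the trimethylsiloxy member, and C6-O4 is further along than C5-C8 at the transition state of the 3-chlorophenyl member.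

How evenly do the two breaking bonds change? The synchronicity at the transition state of the 3-chlorophenyl member, 0.62, is larger than that at the transition state of the trimethylsiloxy member, 0.50. Along the path, the transition state is central in both members. At the end of the step, the reaction energy in electronic energy between the separate, relaxed molecules of the two sides at ωB97M-V/def2-TZVP//B3LYP-D3(BJ)/def2-SVP in the gas phase for the 3-chlorophenyl member, 1.2 kcal/mol, and that for the trimethylsiloxy member, 1.1 kcal/mol, are about the same.

One further pair of barriers completes the comparison: the barrier in electronic energy above the reactant at its lowest located minimum at B3LYP-D3(BJ)/def2-SVP in the gas phase for the trimethylsiloxy member, 32.5 kcal/mol, is lower than that for the 3-chlorophenyl member, 39.4 kcal/mol.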